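Start with the groups on the reacting atoms, as drawn: `CO[B:4](OC)[CH2:9]/[CH:3]=[CH:8]/C.FC[CH:6]=[O:1]>>CO[B:4](OC)[O:1][C@H:6](CF)[C@H:8](C)[CH:3]=[CH2:9]`. As drawn, from left to right, this step is an allylboration of an aldehyde.

Which groups stand where? Take `CO[B:4](OC)[CH2:9]/[CH:3]=[CH:8]/C`. Boron B4 carries two methoxy groups and the methylene carbon C9. C9 is joined to C3, and C3 shares a carbon-carbon double bond with C8, which carries a methyl group and a hydrogen. You can see boron at one end of a three-carbon unit and the methyl group at the other. Now take `FC[CH:6]=[O:1]`. The carbonyl carbon C6 is double-bonded to oxygen O1, and C6 also carries a hydrogen and a fluoromethyl group. As drawn, B4 has three neighbours.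

Which bonds have to change? Two bonds form. C8-C6 forms, joining the methyl-bearing alkene carbon to the carbonyl carbon. B4-O1 forms, joining boron to the carbonyl oxygen. One bond breaks: C9-B4. And what becomes of the double bonds? C3-C9 rises to a double bond, C8-C3 drops to a single bond, and O1-C6 drops to a single bond.

What shape do the reacting atoms take? At the saddle point, O1, C6, C8, C3, C9 and B4 form a ring of six atoms, and that ring is a boat.

In the product `[CH2:9]=[CH:3][C@@H:8](C)[C@@H:6](CF)[O:1][B:4](OC)OC`, you find the new bonds C8-C6 and B4-O1. C6 now bears the oxygen, the fluoromethyl group, a hydrogen and C8. C8 bears its methyl group, a hydrogen, C3 and C6. B4 bears three oxygens, and C9 is a methylene end.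

Barriers from the separated molecules, in electronic energy, in the gas phase, on geometries optimised at B3LYP-D3(BJ)/def2-SVP. From B3LYP/def2-SVP to B3LYP-D3(BJ)/def2-SVP this step's barrier goes from 12.5 kcal/mol to 3.6 kcal/mol: by -8.9 kcal/mol. Its class, 70 steps computed alike, has a median of -9.2 kcal/mol for that change, with eight of ten from -10.1 kcal/mol to -7.9 kcal/mol: this step lies inside that span. The barrier at B3LYP/def2-SVP with the class's median added came within 1.3 kcal/mol of the barrier at B3LYP-D3(BJ)/def2-SVP in eight of ten or more of these steps: allow for as much on a next step of the class. On this step itself 12.5 kcal/mol with the median added gives 3.3 kcal/mol, 0.3 kcal/mol from the 3.6 kcal/mol at B3LYP-D3(BJ)/def2-SVP: within that allowance; with nothing added the two barriers lie 8.9 kcal/mol apart; this step is one of the 70 steps counted. This step's barrier is better taken from ωB97M-V/def2-TZVP, which on the same geometries gives 11.6 kcal/mol.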